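Let us read the board from the left. The step as drawn is `CCC(=O)/[C:5](=[CH:8]/[CH-:3][N+]#[C:6]C)[CH3:1]>>CCC(=O)[C:5](/[CH:8]=[CH:3]\N=[CH:6]\C)=[CH2:1]`. On the reactant side C5 carries the ethyl ketone group, the methyl carbon C1 and a double bond to C8. C1 holds three hydrogens, and one of them is named H1. From C8 the chain runs on to C3, which has one hydrogen and the formal negative charge, and then to the nitrogen with the formal positive charge. The nitrogen is triply bonded to C6, and C6 carries a methyl group and no hydrogen. On the product side the former H1 stands on C6, the nitrogen is doubly bonded to C6, and both formal charges are gone. C1 is now a methylene end on C5.

As drawn, from left to right, this step is a [1,6] shift of hydrogen from a methyl group, cis to the dipole on the far carbon of the vinyl group, to the nitrile carbon of a C-vinyl nitrile ylide, giving a 2-azatriene.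

Reading the two sides against each other, H1-C6 forms and H1-C1 breaks. C1-C5 rises to a double bond, C8-C3 rises to a double bond, and C5-C8 drops to a single bond. The ketone group on C5 and the methyl group on C6 stand on both sides unchanged. We walk the path from the reactant end with that list in hand.

Here the level is B3LYP-D3(BJ)/def2-SVP in the gas phase, energies are told in electronic energy and a barrier is measured from the minimum at the reactant end of the path, save where something else is named. By bond order is meant the Wiberg bond order in the IAO basis. Along the path the bonds change in one stage.

We keep our eyes on H1 and its two neighbours, C1 and C6. 3% of the way along the stretch of the path in which the bonds change, the electronic energy at B3LYP-D3(BJ)/def2-SVP in the gas phase lies 5.9 kcal/mol above the minimum at the reactant end of the path; H1-C6 measures 2.08 Å (bond order 0.05), H1-C1 measures 1.11 Å (0.90).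

Where does the transition state lie? 55% of the stretch of the path in which the bonds change lies before the transition state.

What do H1-C6 and H1-C1 look like at that place? 55% of the way along the stretch of the path in which the bonds change, the electronic energy at B3LYP-D3(BJ)/def2-SVP in the gas phase lies 11.8 kcal/mol above the minimum at the reactant end of the path; H1-C6 measures 1.41 Å (bond order 0.39), H1-C1 measures 1.29 Å (0.54).

How high is that saddle point? The calculation gives a barrier of 11.8 kcal/mol in electronic energy above the minimum at the reactant end of the path at B3LYP-D3(BJ)/def2-SVP in the gas phase. Beside it stands a barrier of 13.1 kcal/mol in electronic energy above the minimum at the reactant end of the path at ωB97M-V/def2-TZVP//B3LYP-D3(BJ)/def2-SVP in the gas phase.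

How far have H1-C6 and H1-C1 come through their change at the saddle point? At the transition state the two forming and breaking bonds stand, on average, at 43% of their change in bond order; under 40% counts as early and over 60% as late, so it is central; the per cent of the stretch measures something else, the place on the way.

We go on along the path and stay with H1, looking at C6 and C1 once more. 75% of the way along the stretch of the path in which the bonds change, the electronic energy at B3LYP-D3(BJ)/def2-SVP in the gas phase lies 4.0 kcal/mol above the minimum at the reactant end of the path; H1-C6 measures 1.13 Å (bond order 0.78), H1-C1 measures 1.69 Å (0.14).

At 75% of that stretch the path is not yet at its end: the energy there lies 17.3 kcal/mol above the minimum at the product end of the path. The step as a whole has a reaction energy of -13.3 kcal/mol in electronic energy between the minima at the two ends of the path at B3LYP-D3(BJ)/def2-SVP in the gas phase. On the same geometries the more reliable ωB97M-V/def2-TZVP gives this step a reaction energy of -21.7 kcal/mol.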